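Which bonds have to be made and broken, and between which labelled atoms, in `[CH:6]#[N+:2][S-:7].c1csc([CH:3]=[O:1])c1>>c1csc([C@H:3]2[S:7][N:2]=[CH:6][O:1]2)c1`?

As drawn, from left to right, this step is a 1,3-dipolar cycloaddition of a nitrile sulfide to a carbonyl group.

Two bonds form. C6-O1 joins the carbon of the nitrile sulfide to the carbonyl oxygen, and S7-C3 joins its sulfur to the carbonyl carbon. C6-N2 drops to a double bond and O1-C3 drops to a single bond, and neither pair of atoms comes apart.

What are the two molecules on the left? One is the nitrile sulfide, a chain of three heavy atoms: C6 bears one hydrogen and is triply bonded to N2, and N2 is singly bonded to S7. N2 has a formal positive charge and S7 a formal negative charge. The other is an aldehyde: C3 bears one hydrogen, is double-bonded to O1, and is bonded to a thiophene ring at the ring carbon next to the ring sulfur.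

What stands on the right? One neutral molecule with a five-membered ring that runs O1, C6, N2, S7, C3 and back to O1.

What is attached at the reacting carbons now? C3 carries O1, S7, a hydrogen and the thiophene ring, and is drawn as a stereocentre with one configuration. C6 carries O1, N2 and its hydrogen.

Electronic energies in the gas phase are used throughout; the geometries come from B3LYP-D3(BJ)/def2-SVP and stay the same at both levels; a reaction energy is the difference between the separate, relaxed molecules of the two sides. This step's reaction energy reads -29.9 kcal/mol at B3LYP-D3(BJ)/def2-SVP and -37.7 kcal/mol at ωB97M-V/def2-TZVP, a shift of -7.8 kcal/mol. Over 63 counted steps of this class, the shift has a median of -8.3 kcal/mol, eight of ten from -10.0 kcal/mol to -6.9 kcal/mol; this step, one of those counted, lies inside that span. For a further step of this class, its reaction energy at B3LYP-D3(BJ)/def2-SVP less 8.3 kcal/mol stands for the one at ωB97M-V/def2-TZVP, with a margin of 1.7 kcal/mol, that span's farthest reach from its median; the margin tells how well the one level can stand in for the other in this class, not how accurate either is. This step by the rule: -29.9 kcal/mol less 8.3 kcal/mol comes to -38.2 kcal/mol, against -37.7 kcal/mol at ωB97M-V/def2-TZVP; 0.5 kcal/mol apart, inside the margin.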